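`CC[C@@]1(C)C[C@:1]2(C)[N:3]=[CH:4][C@H:2]1[N:7]=[N:5]2`

Where do you start with this step? With the bonds. C1-N5 breaks and N7-C2 breaks. Is any new connection between atoms made? None is. Now look at the reactant, `CC[C@@]1(C)C[C@:1]2(C)[N:3]=[CH:4][C@H:2]1[N:7]=[N:5]2`. C1 and C2 are bridgeheads joined by three bridges: N5 and N7 form one, N3 and C4 form the second, and a methylene group with a carbon bearing methyl and ethyl groups forms the third. C1 also carries a methyl group, and C2 a hydrogen. Take away the nitrogen bridge and the remaining bonds have to reorganise. C1-N3 rises to a double bond, C2-C4 rises to a double bond, and C4-N3 drops to a single bond. N5 and N7 leave as `N#N`, with a triple bond between them. What stays behind is the six-membered ring of `CC[C@]1(C)C=CN=C(C)C1`.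

So what is open? How high is the saddle point on the way to those products, and how much does that number differ from level to level? What lies between the two sides of the reaction at each level?

The saddle point and the minima on both sides were optimised at B3LYP-D3(BJ)/def2-SVP, and every other level you meet today is a single point on those geometries. The level is B3LYP-D3(BJ)/def2-SVP in the gas phase and the energies are given in electronic energy, unless something else is named; a barrier is counted from the reactant at its lowest located minimum. What does the geometry's own level give? The calculation finds a barrier in electronic energy above the reactant at its lowest located minimum at B3LYP-D3(BJ)/def2-SVP in the gas phase that comes to 8.0 kcal/mol. For the whole step you have a reaction energy in electronic energy between the separate, relaxed molecules of the two sides at B3LYP-D3(BJ)/def2-SVP in the gas phase that comes to -32.5 kcal/mol.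

Now keep the functional and change the basis set, which brings you to B3LYP-D3(BJ)/def2-TZVP. Here the step has a barrier in electronic energy above the reactant at its lowest located minimum at B3LYP-D3(BJ)/def2-TZVP//B3LYP-D3(BJ)/def2-SVP in the gas phase that comes to 6.6 kcal/mol. In electronic energy in the gas phase, the change from B3LYP-D3(BJ)/def2-SVP to B3LYP-D3(BJ)/def2-TZVP//B3LYP-D3(BJ)/def2-SVP lowers the barrier, counted from the reactant at its lowest located minimum, by 1.4 kcal/mol. The whole step comes out with a reaction energy in electronic energy between the separate, relaxed molecules of the two sides at B3LYP-D3(BJ)/def2-TZVP//B3LYP-D3(BJ)/def2-SVP in the gas phase that comes to -38.5 kcal/mol.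

Next, change the functional. What about M06-2X/6-31G(d)? Its single points yield a barrier in electronic energy above the reactant at its lowest located minimum at M06-2X/6-31G(d)//B3LYP-D3(BJ)/def2-SVP in the gas phase that comes to 10.9 kcal/mol. In electronic energy in the gas phase, the change from B3LYP-D3(BJ)/def2-SVP to M06-2X/6-31G(d)//B3LYP-D3(BJ)/def2-SVP raises the barrier, counted from the reactant at its lowest located minimum, by 2.9 kcal/mol. For the whole step you get a reaction energy in electronic energy between the separate, relaxed molecules of the two sides at M06-2X/6-31G(d)//B3LYP-D3(BJ)/def2-SVP in the gas phase that comes to -31.4 kcal/mol.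

Stay with that functional and take the other basis set. Now you have a barrier in electronic energy above the reactant at its lowest located minimum at M06-2X/def2-TZVP//B3LYP-D3(BJ)/def2-SVP in the gas phase that comes to 10.1 kcal/mol. In electronic energy in the gas phase, the change from B3LYP-D3(BJ)/def2-SVP to M06-2X/def2-TZVP//B3LYP-D3(BJ)/def2-SVP raises the barrier, counted from the reactant at its lowest located minimum, by 2.1 kcal/mol. The whole step stands at a reaction energy in electronic energy between the separate, relaxed molecules of the two sides at M06-2X/def2-TZVP//B3LYP-D3(BJ)/def2-SVP in the gas phase that comes to -37.8 kcal/mol.

A third functional remains. What does it give? The calculation has a barrier in electronic energy above the reactant at its lowest located minimum at ωB97M-V/def2-TZVP//B3LYP-D3(BJ)/def2-SVP in the gas phase that comes to 11.5 kcal/mol. In electronic energy in the gas phase, the change from B3LYP-D3(BJ)/def2-SVP to ωB97M-V/def2-TZVP//B3LYP-D3(BJ)/def2-SVP raises the barrier, counted from the reactant at its lowest located minimum, by 3.5 kcal/mol. For the whole step you find a reaction energy in electronic energy between the separate, relaxed molecules of the two sides at ωB97M-V/def2-TZVP//B3LYP-D3(BJ)/def2-SVP in the gas phase that comes to -35.4 kcal/mol.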